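Looking at `C[CH2:9][O:2][C:1](C)(O)[NH:4]O`, the forecaster thought of an alkyl group hopping across a tetrahedral carbon. C1 carries a methyl group, a hydroxyl group, the ethoxy oxygen O2 and the hydroxylamino nitrogen N4. The ethyl carbon C9 sits on O2. The products are `C[C:1](O)=[O:2]` and `C[CH2:9][NH:4]O`. To get there, C9-N4 forms, C9-O2 breaks and N4-C1 breaks, and the reacting atoms C9, O2, C1 and N4 make a ring of four atoms at the transition state.

The forecaster reasoned that a shift of a saturated carbon through so small a ring should be costly. It reasoned that C9 would have to be partly bound to O2 and N4 from roughly the same side, and that this would deny the carbon the backside approach a substitution would like. The forecaster judged the nitrogen a reasonable nucleophile. It thought that the wish of C1 to become a carbonyl carbon would lend some drive, but that the ring geometry would still keep the barrier up. For the geometry, the forecaster pictured both partial bonds to C9 as long. It expected the new bond to nitrogen to be the longer of the two, since it thought that bond making would trail slightly. The forecaster assumed that making and breaking would go on side by side, and it expected the favourable energy balance to pull the saddle point only moderately toward the reactant. On the position of the saddle point the forecaster concluded that it should be central.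

Now to the calculation, beginning with the geometry around the migrating carbon. The bond that lets go starts from a C9-O2 distance of 1.43 Å at the reactant end of the path. In the optimised saddle point there is a C9-O2 distance of 2.13 Å at the transition state. On that length, the forecast of 2.00 Å for C9-O2 came out 0.13 Å too short, which counts as a hit. The contact to nitrogen comes next: the same structure has a C9-N4 distance of 2.15 Å, on its way to a C9-N4 distance of 1.46 Å at the product end of the path. The blind forecast of 2.10 Å for C9-N4 at the transition state came out 0.05 Å too short, which counts as a hit. The third bond of the ring, the one between nitrogen and the central carbon, goes from an N4-C1 distance of 1.46 Å at the reactant end of the path to an N4-C1 distance of 1.52 Å at the transition state.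

The vibration that carries the molecule over the top has a single imaginary frequency of 509i cm-1. Within it, of the stretching of the three forming and breaking bonds in the imaginary mode, C9-O2 makes up 67%, and of the stretching of the three forming and breaking bonds in the imaginary mode, N4-C1 makes up 3%.

How far has each bond come at that point? A word on the bookkeeping: the charges are IAO charges and the bond orders are of Wiberg's kind, in the IAO basis, at B3LYP-D3(BJ)/def2-SVP. For the ethyl carbon and its old partner, C9-O2 stands at 60% of its change in bond order at the transition state. For its new partner, C9-N4 stands at 39% of its change in bond order. For the bond that must release the hydroxylamine, N4-C1 stands at 12% of its change in bond order. The charges tell where the electrons sit meanwhile: O2 goes from a charge of -0.41 e on O2 at the reactant end of the path to a charge of -0.59 e on O2 at the transition state, and N4 from a charge of -0.25 e on N4 at the reactant end of the path to a charge of -0.12 e on N4 at the transition state. Over the whole set, the three forming and breaking bonds have made 37% of their change in bond order on average. Where the saddle point lies on the path: the blind forecast that the transition state would be central does not hold: the saddle point is early.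

That leaves the energies, and the convention for them is this: unless something else is named, an energy here is an electronic energy at ωB97M-V/def2-TZVP on geometries from B3LYP-D3(BJ)/def2-SVP in the gas phase, and a barrier is counted from the minimum at the reactant end of the path. From end to end the step has a -13.6 kcal/mol reaction energy in electronic energy between the minima at the two ends of the path at ωB97M-V/def2-TZVP//B3LYP-D3(BJ)/def2-SVP in the gas phase. The climb was checked with three functionals: with the saddle point and the minima on both sides kept as optimised at B3LYP-D3(BJ)/def2-SVP, the barrier in electronic energy above the minimum at the reactant end of the path in the gas phase comes to 56.5 kcal/mol at B3LYP-D3(BJ)/def2-SVP, 65.6 kcal/mol at M06-2X/def2-TZVP and 61.9 kcal/mol at ωB97M-V/def2-TZVP. As for the height of that climb, the blind forecast of 48.0 kcal/mol for the barrier in electronic energy above the minimum at the reactant end of the path at ωB97M-V/def2-TZVP//B3LYP-D3(BJ)/def2-SVP in the gas phase came out 13.9 kcal/mol too low.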